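Start with what hangs on the ring. The reactant `CC[C:1]1=[CH:8][C:5](=O)[C@H:9]1Cl` is a four-membered ring with one double bond and one carbonyl group. C9 is the only saturated ring carbon, and it carries a chlorine and a hydrogen. C5, next to it, carries the carbonyl oxygen. C8 carries a hydrogen and is joined to C5 on one side and to C1 on the other. C1 carries the ethyl group and closes the ring back to C9. So the chlorine sits on a carbon with the carbonyl on one side and the ethyl-bearing carbon on the other.

Now set that beside the drawing of `CC/[C:1]([CH:8]=[C:5]=O)=[CH:9]\Cl`. The ring is gone. C5-C9 breaks. C5-C8 rises to a double bond, and C5 now stands between C8 and the oxygen. C1-C9 rises to a double bond as well. C8-C1 drops to a single bond. The chlorine and the hydrogen stay on C9, and the ethyl group stays on C1.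

The step drawn here, read from left to right, is an electrocyclic ring opening of a cyclobutenone to a vinylketene.

From these drawings one would expect a single transition state and no intermediate. The forecaster reasoned that the stretching of C5-C9 and the rotation at the ring ends would run as one motion. The forecaster thought that the chlorine on C9 would turn outward, away from the ring. It expected that turn to ease the twist and to reduce the barrier a little. The forecaster reasoned that the gain from opening the ring would be offset by the lost conjugation and the cost of making a ketene. A roughly balanced step should put the transition state near the middle of the path.

A chemist wants three things from the calculation: where the top of the climb lies, how high that top is, and what shape the path has. Energies are given in electronic energy at B3LYP-D3(BJ)/def2-SVP in the gas phase, unless something else is named, and a barrier is counted from the minimum at the reactant end of the path. The bond orders are of Wiberg's kind, in the IAO basis.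

On the way up, the thing to look at is the ring bond that has to break, C5-C9. At 25% of the stretch of the path in which the bonds change the electronic energy at B3LYP-D3(BJ)/def2-SVP in the gas phase is 11.8 kcal/mol above the minimum at the reactant end of the path, with C5-C9 at 1.69 Å (bond order 0.81).

Where does that bond reach its midpoint, and where is the top of the climb? C5-C9 is half changed at 60% of the stretch of the path in which the bonds change. The transition state comes at 64% of that stretch. Turning to position: the blind forecast that the transition state would be central holds: judged by how far the bond changes have come, the transition state is central.

How high is the top? The climb to it comes out as a barrier in electronic energy above the minimum at the reactant end of the path at B3LYP-D3(BJ)/def2-SVP in the gas phase that comes to 22.1 kcal/mol. Right beside that comes a barrier in electronic energy above the minimum at the reactant end of the path at ωB97M-V/def2-TZVP//B3LYP-D3(BJ)/def2-SVP in the gas phase that comes to 25.0 kcal/mol. The blind forecast of 27.0 kcal/mol for the barrier in electronic energy above the minimum at the reactant end of the path at B3LYP-D3(BJ)/def2-SVP in the gas phase was 4.9 kcal/mol too high.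

Beyond the transition state, the bond to check is the same one again. At 74% of the stretch of the path in which the bonds change the electronic energy at B3LYP-D3(BJ)/def2-SVP in the gas phase is 20.3 kcal/mol above the minimum at the reactant end of the path, with C5-C9 at 2.21 Å (bond order 0.27). The point at 74% of that stretch is not the path's end: its energy stands 21.3 kcal/mol above the minimum at the product end of the path. For the step as drawn, the calculation finds a -1.0 kcal/mol reaction energy in electronic energy between the minima at the two ends of the path at B3LYP-D3(BJ)/def2-SVP in the gas phase.

What shape does the whole path have? The blind forecast that the path would run in one stage holds: along the path the bonds change in one stage.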